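Two bonds have to be made in `O=[C:7]=[CH:4]Br.COC(=O)OC[CH:9]=[O:3]>>COC(=O)OC[C@@H:9]1[C@H:4](Br)[C:7](=O)[O:3]1`: C4-C9 and C7-O3. What has to be given up for them? No bond breaks in this step. C4-C7 drops to a single bond, and C9-O3 drops to a single bond.

Take the partners in turn. On the left you have `O=[C:7]=[CH:4]Br`, a ketene that carries a bromine. Its C7 stands in the middle of two double bonds, one to its own oxygen and one to C4. C4 carries the bromine and a hydrogen. What does the other partner bring? `COC(=O)OC[CH:9]=[O:3]` is an aldehyde: C9 is the carbonyl carbon and O3 is its oxygen. C9 also carries a hydrogen and a methylene group, and through an oxygen that methylene group leads on to a methyl carbonate. That chain carries no label: its bonds stay as drawn.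

Now walk round `COC(=O)OC[C@H:9]1[O:3][C:7](=O)[C@H:4]1Br`. You pass C9, C4, C7 and O3 and come back to C9: a four-membered ring, a lactone. Count the bonds atom by atom, as you can do for any drawn reaction. At C9 you start with a double bond to O3, and you end with a single bond to O3 plus a new bond to C4. At C4 you start with a double bond to C7, and you end with single bonds to C7 and C9. O3 is now the ring oxygen, bonded to both C7 and C9. C7 keeps its own oxygen as a carbonyl group outside the ring. Does the bromine take part? It stays on C4, and no bond to it changes. Neither partner has a stereocentre as drawn, whereas C4 and C9 are both stereocentres in the product as drawn.

How high is the barrier of this step?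

Each number in a solvent rests on single points at the gas-phase geometries, in electronic energy at B3LYP-D3(BJ)/def2-SVP, and is set against the gas phase; the barrier is counted from the complex of the two partners; up to 0.5 kcal/mol counts as about the same. For this step the calculation gives a barrier of 21.7 kcal/mol in the gas phase. The conductor-like model lowers the barrier by 0.6 kcal/mol in acetonitrile and lowers it by 0.3 kcal/mol in toluene: the second counts as about the same as in the gas phase. SMD lowers the barrier by 1.4 kcal/mol in acetonitrile and lowers it by 0.8 kcal/mol in toluene. The two continuum models part most for acetonitrile: SMD gives a barrier 0.8 kcal/mol lower than the conductor-like model. The charges are IAO charges. The labelled atoms are C4, the ketene carbon bearing the bromine, C7, the ketene carbon bearing its own oxygen, C9, the aldehyde carbon, and O3, the aldehyde oxygen; C4-C9 forms, C7-O3 forms, C4-C7 drops to a single bond and C9-O3 drops to a single bond. At the transition state the labelled atoms bear about as much charge, signs aside, as at the reactant end of the path. Of every 100 steps computed alike whose labelled atoms bear about as much charge, signs aside, at the transition state, acetonitrile in the conductor-like model lowers the barrier in 51, leaves it about the same in 33 and raises it in 16: this step is one of the 51 with the lower barrier; in SMD acetonitrile lowers this step's barrier.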